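`COC(=O)Oc1cc[c:2]([N:3]=[N+:6]=[N-:9])[n:1]c1`

Notes to self, reading the drawing. C2 is a carbon of a pyridine ring and carries the azide chain, bound through N3 and running on to N6 and N9; right beside C2 in that ring stands N1, the ring nitrogen. The reaction as drawn: `COC(=O)Oc1cc[c:2]([N:3]=[N+:6]=[N-:9])[n:1]c1>>COC(=O)Oc1cc[c:2]2[n:3][n:6][n:9][n:1]2c1`. The step drawn here, read from left to right, is an azide-tetrazole ring closure.

Left side: a pyridine with two substituents, neutral overall. Within the azide, N6 has a formal plus charge and N9 a formal minus charge. Across the six-membered ring from C2, a methyl carbonate group is attached through oxygen to the ring carbon. One ring carbon bearing hydrogen separates that position from N1, and N1 has only C2 and that carbon as neighbours.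

Right side: a fused two-ring molecule with no formal charges. The new bond is N1-N9, joining the ring nitrogen to the end nitrogen of the azide chain. It closes a five-membered ring made of C2, N3, N6, N9 and N1, four nitrogens and one carbon, and this ring shares the C2-N1 edge with the six-membered ring. N1 now has three neighbours, all in rings. No bond is gone on the product side. C2-N3 gains double-bond character.

Both levels are run on one set of geometries, from B3LYP-D3(BJ)/def2-SVP; reaction energies are differences between the reactant and the product, each at its lowest located minimum; the comparison is of electronic energies in the gas phase. At M06-2X/def2-TZVP this step's reaction energy is -1.0 kcal/mol; at ωB97M-V/def2-TZVP it is -3.3 kcal/mol, a shift of -2.3 kcal/mol. For this class (401 counted steps), shifts run from -2.9 kcal/mol to -2.2 kcal/mol in eight cases of ten, with a median of -2.4 kcal/mol; this step, one of those counted, lies inside that span. As to a further step of the class, take 2.4 kcal/mol off the value at M06-2X/def2-TZVP, and the result estimates that step's reaction energy at ωB97M-V/def2-TZVP, with a margin of 0.5 kcal/mol, that span's farthest reach from its median; the margin is on the shift between the two levels alone, not on how accurate either level is. On this step: -1.0 kcal/mol less 2.4 kcal/mol gives -3.4 kcal/mol; at ωB97M-V/def2-TZVP the calculation gives -3.3 kcal/mol; the difference, 0.1 kcal/mol, is inside the margin.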